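On seeing the two structures, the forecaster pictured a three-atom unit meeting a two-atom unit. It reasoned that both new bonds would form in a single transition state.

What is there to read off the drawing? The reaction is `c1ccc([N+:1](=[CH2:8])[O-:3])cc1.C1[CH:6]=[CH:9]1>>c1ccc([N:1]2[CH2:8][C@@H:6]3C[C@@H:9]3[O:3]2)cc1`, and partner A is `[CH2:8]=[N+:1]([O-:3])c1ccccc1`, which bears N1, O3 and C8, and partner B is `[CH:9]1=[CH:6]C1`, which bears C6 and C9. In partner A the nitrogen N1 carries a phenyl group, an oxygen O3 with a formal negative charge, and a methylene carbon C8. Partner B is a ring of three carbons with one double bond. C8-C6 forms and O3-C9 forms, so a new ring closes that shares C6 and C9 with the three-membered ring. The reacting atoms form a ring of five atoms at the transition state, and the approach is endo.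

How high would the barrier be? The forecaster reasoned that the bent double bond of the small ring would make partner B an exceptionally reactive partner. It expected the change of two trigonal ring carbons into tetrahedral ones to release energy, and it thought that this would bring the barrier under that of an ordinary alkene. A low barrier was therefore expected.

Where on the path would the saddle point lie? The forecaster argued that the same release of energy would pull the transition state toward the reactant side. It expected an early one.

How long would the two forming bonds be there? The forecaster reasoned that the methylene end should be open to attack, and it thought that the oxygen end would close a little later. Both bonds were expected to be still long, with the carbon-oxygen distance expected to be the longer of the two.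

Now the calculation, beginning with the geometry. The optimised saddle point has C8-C6 at 2.34 Å at the transition state. On this carbon-carbon distance, the forecast of 2.25 Å for C8-C6 is 0.09 Å shorter than the calculated value and counts as a hit. The other contact is found as O3-C9 at 2.29 Å. The forecast of 2.32 Å for O3-C9 is 0.03 Å longer than the calculated value and counts as a hit. For reference, the finished ring shows C8-C6 at 1.52 Å at the product end of the path and O3-C9 at 1.41 Å.

How far have the bonds come at the saddle point? A word on definitions is needed: bond orders are Wiberg bond orders in the IAO basis and charges are IAO charges, at B3LYP-D3(BJ)/def2-SVP. In these terms C8-C6 stands at 24% of its change in bond order at the transition state, and O3-C9 stands at 21% of its change in bond order. Within the two partners the calculation finds a C8-N1 bond order of 1.42 and a C6-C9 bond order of 1.65. As for the position of the saddle point, the blind forecast that the transition state would be early holds: the saddle point is early.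

What does it cost each partner to reach this geometry? The convention for energies comes in here: barriers are counted from the complex of the two partners; unless something else is named they are given in electronic energy, in the gas phase, at ωB97M-V/def2-TZVP//B3LYP-D3(BJ)/def2-SVP. Bending the partners into shape requires an electronic distortion energy of partner A of 4.8 kcal/mol at B3LYP-D3(BJ)/def2-SVP in the gas phase. The other fragment shows an electronic distortion energy of partner B of 4.1 kcal/mol at B3LYP-D3(BJ)/def2-SVP in the gas phase. Set against these stands an electronic interaction energy of -10.8 kcal/mol between the two distorted partners at the transition state at B3LYP-D3(BJ)/def2-SVP in the gas phase.

What is the energy at the far end of the path? The step closes with a reaction energy of -58.9 kcal/mol in electronic energy between the minima at the two ends of the path at ωB97M-V/def2-TZVP//B3LYP-D3(BJ)/def2-SVP in the gas phase.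

There remains the height of the climb itself. The computed path has a 7.3 kcal/mol barrier in electronic energy above the complex of the two partners at ωB97M-V/def2-TZVP//B3LYP-D3(BJ)/def2-SVP in the gas phase. Regarding that height, the blind forecast of 8.5 kcal/mol for the barrier in electronic energy above the complex of the two partners at ωB97M-V/def2-TZVP//B3LYP-D3(BJ)/def2-SVP in the gas phase lies 1.2 kcal/mol over the calculated value and counts as a hit.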